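The case begins at the reactant end of the path, with a bridged bicycle in which every bond stands as drawn: `COC(=O)[C@@H]1[C@@H]([N+](=O)[O-])[C@H:9]2[CH:6]=[N:4][C@:5]1(C)[N:1]=[N:2]2`. Its two bridgehead atoms are C5, which carries a methyl group, and C9, which carries a hydrogen. Three bridges of two atoms each join them. One runs through N1 and N2, linked by a double bond, with N1 on C5 and N2 on C9. A second runs through N4 and C6, also linked by a double bond, with N4 on C5 and C6 on C9. The third consists of two saturated carbons: the one on C9 bears the nitro group, the one on C5 bears the methyl ester group. The whole step, with its labels, is `COC(=O)[C@@H]1[C@@H]([N+](=O)[O-])[C@H:9]2[CH:6]=[N:4][C@:5]1(C)[N:1]=[N:2]2>>COC(=O)[C@@H]1[C@@H]([N+](=O)[O-])[CH:9]=[CH:6][N:4]=[C:5]1C.[N:2]#[N:1]`. The step drawn here, read from left to right, is a retro-Diels-Alder loss of dinitrogen from the bicyclic adduct of an azine and an alkene.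

Reading the two sides against each other, two bonds break, C5-N1 and N2-C9, and with them N1 and N2 leave the carbon skeleton as dinitrogen. What stays behind is a single six-membered ring. In that ring C9-C6 rises to a double bond, C6-N4 drops to a single bond and C5-N4 rises to a double bond. N1-N2 becomes the triple bond of dinitrogen. The nitro group and the methyl ester group stay on their carbons as drawn.

Two matters stand open: where the transition state lies on the way, and in what order the two breaking bonds change. Energies and bond orders enter from here on. What follows is electronic energy at B3LYP-D3(BJ)/def2-SVP in the gas phase wherever nothing else is named, with each barrier counted from the minimum at the reactant end of the path. By bond order is meant the Wiberg bond order in the IAO basis, by charge the IAO charge.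

Where, then, does the transition state lie? The transition state comes at 24% of the stretch of the path in which the bonds change. In the calculation the saddle point carries a barrier in electronic energy above the minimum at the reactant end of the path at B3LYP-D3(BJ)/def2-SVP in the gas phase that comes to 6.1 kcal/mol. Beside it stands a barrier in electronic energy above the minimum at the reactant end of the path at ωB97M-V/def2-TZVP//B3LYP-D3(BJ)/def2-SVP in the gas phase that comes to 9.6 kcal/mol.

And do the two breaking bonds change together, or one after the other? Along the path N2-C9 and C5-N1 change together. C5-N1 reaches half of its change at 34% of the stretch of the path in which the bonds change, and N2-C9 reaches half of its change at 32% of that stretch. Along the path the bonds change in one stage.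

How much of their change have the two bonds made at the saddle point? The two breaking bonds have made 36% of their change in bond order at the transition state, on average: by that measure (under 40% early, over 60% late) it is early; where it lies on the way, in per cent of the stretch, is another measure. N2-C9 and C5-N1 are about equally far along at the transition state.

Along the stretch itself, the atoms to look at are C5 and N1 on one side and N2 and C9 on the other. 25% into the stretch of the path in which the bonds change, the electronic energy at B3LYP-D3(BJ)/def2-SVP in the gas phase stands at 6.0 kcal/mol above the minimum at the reactant end of the path; C5-N1 is 1.80 Å long (bond order 0.57), N2-C9 is 1.85 Å long (0.56). Then the same two pairs, C5 with N1 and N2 with C9, come up again. 96% into that stretch the energy stands at -23.3 kcal/mol; C5-N1 is 2.47 Å long (bond order 0.05), N2-C9 is 2.52 Å long (0.05). At 96% of that stretch the path is not yet at its end: the energy there lies 14.7 kcal/mol above the minimum at the product end of the path. For the step as a whole the calculation has a reaction energy in electronic energy between the minima at the two ends of the path at B3LYP-D3(BJ)/def2-SVP in the gas phase that comes to -38.0 kcal/mol.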